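Student: How does this open chain become a ring, and how high is the climb?

Tutor: Start with the drawing: `C/[C:4](=[N:1]\C1CC1)[N-:5][N+:8]#[C:2]c1cccc([N+](=O)[O-])c1>>C[c:4]1[n:1](C2CC2)[c:2](-c2cccc([N+](=O)[O-])c2)[n:8][n:5]1`. On the left, C2 carries a phenyl ring with a nitro group in the meta position, N1 carries a cyclopropyl group, and C4 carries a methyl group. C4 sits between N1 and N5. N5 bears a formal negative charge, N8 bears a formal positive charge, and N8 is triply bonded to C2.

As drawn, from left to right, this step is a ring closure of an N-imidoyl nitrile imine to a 4H-1,2,4-triazole.

One bond forms, C2-N1, and no bond breaks. The product is a five-membered ring. In the same step, C2-N8 drops to a double bond, C4-N1 drops to a single bond and N5-C4 rises to a double bond. So what should we ask? How far apart are C2 and N1 at the transition state, how much has each bond changed there, and what charges do the two meeting atoms carry?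

Take the distance: the transition state has a C2-N1 distance of 2.45 Å at the transition state, set against a C2-N1 distance of 1.39 Å at the product end of the path.

A note on terms: the charges are IAO charges and the bond orders are of Wiberg's kind, in the IAO basis, at B3LYP-D3(BJ)/def2-SVP.

For the new bond, C2-N1 stands at 13% of its change in bond order at the transition state, with a bond order of 0.20 for C2-N1. The neighbouring bonds there show a bond order of 2.16 for C2-N8, a bond order of 1.71 for C4-N1 and a bond order of 1.13 for N5-C4. The calculation places 0.07 e on C2 at the reactant end of the path and 0.12 e on C2 at the transition state. Its partner has -0.35 e on N1 at the reactant end of the path and -0.32 e on N1 at the transition state.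

Where does that put the saddle point on the path? This is an early transition state.

Now your second question, the height of the climb. Here, unless something else is named, an energy here is a free energy (harmonic, 1 M) at ωB97M-V/def2-TZVP on geometries from B3LYP-D3(BJ)/def2-SVP in the gas phase and a barrier is counted from the reactant at its lowest located minimum. The ring closure needs a barrier of 4.9 kcal/mol at ωB97M-V/def2-TZVP//B3LYP-D3(BJ)/def2-SVP in the gas phase, in free energy (harmonic, 1 M), above the reactant at its lowest located minimum.

And where does the step end? It ends with a reaction energy of -59.3 kcal/mol at ωB97M-V/def2-TZVP//B3LYP-D3(BJ)/def2-SVP in the gas phase, in free energy (harmonic, 1 M), between the reactant and the product, each at its lowest located minimum.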